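`COC(OC)[CH-:7][S@@+:3](C)[CH:4](C)[CH3:6]`

Notes to self, same saddle point at several levels.

C7 is the carbanion end: negative formal charge, one hydrogen, bonded on one side to S3 and on the other to a carbon bearing two methoxy groups. S3 carries the positive formal charge and holds three carbons: C7, a methyl group and C4. C4 is the centre of an isopropyl group, with a methyl group and C6, and C6 is a methyl carbon that holds H6. The reaction as drawn:

`COC(OC)[CH-:7][S@@+:3](C)[CH:4](C)[CH3:6]>>COC(OC)[CH2:7][S:3]C.C[CH:4]=[CH2:6]`

The step drawn here, read from left to right, is an alpha',beta elimination of a free sulfonium ylide over five centres, the ylide carbon taking the beta hydrogen, giving an alkene and a sulfide.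

Reading the two sides against each other: H6-C7 forms, H6-C6 breaks and C4-S3 breaks. C6-C4 rises to a double bond. S3 stays on C7 and keeps its methyl group, ending up in the neutral sulfide.

The saddle point and the minima on both sides were optimised at B3LYP-D3(BJ)/def2-SVP. Every other level here is a single point on those geometries. How high is this saddle point at each level? How far does each value stand from the one at the geometry's own level?

Energies are given in electronic energy at B3LYP-D3(BJ)/def2-SVP in the gas phase and a barrier is counted from the reactant at its lowest located minimum, unless something else is named. The geometry's own level puts the step at a 14.0 kcal/mol barrier above the reactant at its lowest located minimum, in electronic energy at B3LYP-D3(BJ)/def2-SVP in the gas phase. The first single point brings a 14.2 kcal/mol barrier above the reactant at its lowest located minimum, in electronic energy at B3LYP/6-31G(d)//B3LYP-D3(BJ)/def2-SVP in the gas phase. Taking the second, the step has a 14.1 kcal/mol barrier above the reactant at its lowest located minimum, in electronic energy at B3LYP-D3(BJ)/6-31G(d)//B3LYP-D3(BJ)/def2-SVP in the gas phase. The third single point gives a 16.5 kcal/mol barrier above the reactant at its lowest located minimum, in electronic energy at B3LYP-D3(BJ)/def2-TZVP//B3LYP-D3(BJ)/def2-SVP in the gas phase. Finally, the fourth comes to a 17.9 kcal/mol barrier above the reactant at its lowest located minimum, in electronic energy at PBE0-D3(BJ)/def2-TZVP//B3LYP-D3(BJ)/def2-SVP in the gas phase.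

Now the two ends of the path, with the sulfide `COC(CSC)OC` and the alkene `C=CC` on the right. The geometry's own level assigns the step a -22.7 kcal/mol reaction energy between the separate, relaxed molecules of the two sides, in electronic energy at B3LYP-D3(BJ)/def2-SVP in the gas phase. The first single point brings a -33.0 kcal/mol reaction energy between the separate, relaxed molecules of the two sides, in electronic energy at B3LYP/6-31G(d)//B3LYP-D3(BJ)/def2-SVP in the gas phase. Taking the second, the step has a -25.1 kcal/mol reaction energy between the separate, relaxed molecules of the two sides, in electronic energy at B3LYP-D3(BJ)/6-31G(d)//B3LYP-D3(BJ)/def2-SVP in the gas phase. The third single point gives a -22.7 kcal/mol reaction energy between the separate, relaxed molecules of the two sides, in electronic energy at B3LYP-D3(BJ)/def2-TZVP//B3LYP-D3(BJ)/def2-SVP in the gas phase. Finally, the fourth comes to a -17.8 kcal/mol reaction energy between the separate, relaxed molecules of the two sides, in electronic energy at PBE0-D3(BJ)/def2-TZVP//B3LYP-D3(BJ)/def2-SVP in the gas phase.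

Back to the barrier, each level in the same order against the geometry's own. Starting with the first single point, set against B3LYP-D3(BJ)/def2-SVP, B3LYP/6-31G(d)//B3LYP-D3(BJ)/def2-SVP moves the barrier, counted from the reactant at its lowest located minimum, by 0.2 kcal/mol: the two values count as about the same; both barriers are in electronic energy in the gas phase. For the second, set against B3LYP-D3(BJ)/def2-SVP, B3LYP-D3(BJ)/6-31G(d)//B3LYP-D3(BJ)/def2-SVP moves the barrier, counted from the reactant at its lowest located minimum, by 0.1 kcal/mol: the two values count as about the same; both barriers are in electronic energy in the gas phase. Going on to the third, set against B3LYP-D3(BJ)/def2-SVP, B3LYP-D3(BJ)/def2-TZVP//B3LYP-D3(BJ)/def2-SVP raises the barrier, counted from the reactant at its lowest located minimum, by 2.5 kcal/mol; both barriers are in electronic energy in the gas phase. And for the fourth, set against B3LYP-D3(BJ)/def2-SVP, PBE0-D3(BJ)/def2-TZVP//B3LYP-D3(BJ)/def2-SVP raises the barrier, counted from the reactant at its lowest located minimum, by 3.9 kcal/mol; both barriers are in electronic energy in the gas phase.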